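`C[CH:7]=[C:1]=O.C[Si](C)(C)OC[CH:4]=[O:5]>>C[Si](C)(C)OC[C@@H:4]1[C@H:7](C)[C:1](=O)[O:5]1`

`O=[C:1]=[CH:7]F.C[Si](C)(C)OC[CH:4]=[O:5]>>C[Si](C)(C)OC[C@H:4]1[C@@H:7](F)[C:1](=O)[O:5]1`

The two reactions shown share their class: either one, taken from left to right as drawn, is a [2+2] cycloaddition of a ketene with a carbonyl compound to a beta-lactone.

The two reactions differ in the group on C7: a methyl group in the methyl member, a fluoro group in the fluoro member. Two molecules stand on the left-hand side of each reaction. One is the ketene, in which C7 is double-bonded to C1 and C1 carries a terminal oxygen atom. The other, identical in both members, is an aldehyde: its carbonyl carbon C4 is double-bonded to O5 and bears a methylene group, which is linked through an oxygen atom to a trimethylsilyl group. One molecule stands on the right-hand side, with a four-membered ring of C1, C7, C4 and O5. In both reactions, two bonds form: C7-C4 and C1-O5. C7-C1 drops to a single bond, and C4-O5 drops to a single bond. C4 and C7 are stereocentres on the right-hand side. The changed group sits directly on C7, an atom whose bonds change, on both sides of the reaction. On the left-hand side, C7 is the ketene's end carbon, bonded to C1. On the right-hand side, C7 is a ring carbon bonded to C1 and C4.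

Lower means further towards the negative; at 1.0 kcal/mol or less apart, two reaction energies are too close to call; what is compared throughout is the reaction energy at B3LYP-D3(BJ)/def2-SVP in the gas phase; right-hand side less left-hand side, taken between the separate, relaxed molecules of the two sides: that is either member's reaction energy; neither kind of energy has structures of its own: structures and harmonic frequencies are those of B3LYP-D3(BJ)/def2-SVP; each free energy is that of ideal gases at 1 atm and 298.15 K; both reactions join two molecules into one; the entropy lost with the free motion of two molecules enters only the free energy, with a plus sign.

The methyl member has a reaction energy of -38.9 kcal/mol in electronic energy, the fluoro member one of -47.7 kcal/mol; the fluoro member's reaction energy is the lower of the two, by 8.8 kcal/mol.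

Taken in free energy, the reaction energy is -18.8 kcal/mol in the methyl member's case and -28.3 kcal/mol in the fluoro member's: a difference of 9.5 kcal/mol, and the fluoro member lies lower.

The difference, the fluoro member's reaction energy less the methyl member's, is itself a reaction energy: that of a formal exchange, the fluoro member's reaction run forwards and the methyl member's run backwards.

The shifts from electronic energy to free energy are +20.1 kcal/mol (the methyl member) and +19.4 kcal/mol (the fluoro member); that takes the difference from -8.8 kcal/mol to -9.5 kcal/mol: a change of 0.7 kcal/mol.

From 357 reactions of this class 461 pairs were formed and counted: the median shift of a reaction energy is 18.1 kcal/mol in size, the median change of a difference 0.3 kcal/mol; eight in ten differences change by 0.7 kcal/mol or less; 393 pairs can be ranked in electronic energy, and in free energy the ranking is unchanged in 378, reversed in none and lost, as too close, in 15; that count includes this pair.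

If a further pair from the class is to be judged, the difference in electronic energy is kept as the estimate in free energy, with 0.7 kcal/mol either way covering eight cases out of ten; in 378 of the 393 ranked pairs the lower member stays the same; single reaction energies are shifted at least twice as much, 18.1 kcal/mol against 0.3 kcal/mol in the median; the counts compare one setting with the other and give no verdict on the harmonic treatment.

For this pair the rule is off by 0.7 kcal/mol, a miss within the 0.7 kcal/mol that covers eight pairs in ten; and the fluoro member keeps the lower reaction energy from electronic energy to free energy.

How often such an estimate holds was counted on some computed cases of the class; for further cases it may hold less often.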